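`CC(=O)c1ccc(-[c:5]2[n:2][n:3][n:9](C)[n:8]2)cc1`

C5-N2 and N9-N3 are the two bonds that have to break in `CC(=O)c1ccc(-[c:5]2[n:2][n:3][n:9](C)[n:8]2)cc1>>CC(=O)c1ccc([C:5]#[N+:8][N-:9]C)cc1.[N:2]#[N:3]`, and C5-N8 and N3-N2 are the two that end up drawn as triple bonds. As drawn, from left to right, this step is a loss of dinitrogen from a 2,5-disubstituted tetrazole to a nitrile imine. Nothing forms between atoms that were apart in the reactant.

The reactant, `CC(=O)c1ccc(-[c:5]2[n:2][n:3][n:9](C)[n:8]2)cc1`, is one molecule with two rings joined by a single bond. One ring is a benzene ring carrying an acetyl group. The other is the tetrazole, a five-membered ring of one carbon and four nitrogens, and it carries no formal charge as drawn. Going round it by label gives C5, N2, N3, N9, N8 and back to C5.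

C5 is the one ring carbon. It has three neighbours: N2, N8 and a benzene carbon. N9 also has three: N3, N8 and the carbon of the methyl group. N2 and N3 are adjacent and carry no substituent. N8 carries none either, and its two neighbours are C5 and N9. The acetyl group stands on the benzene carbon opposite the one bonded to C5, and none of its bonds changes.

Cutting C5-N2 and N9-N3 opens the tetrazole at two places, and the piece between the cuts holds N2 and N3 alone. That piece leaves as dinitrogen, `[N:2]#[N:3]`, with its new triple bond N3-N2. What stays is the open chain of C5, N8 and N9 in `C[N-:9][N+:8]#[C:5]c1ccc(C(C)=O)cc1`: a triple bond C5-N8, a formal positive charge on N8 and a formal negative charge on N9, which still bears its methyl group.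

Both barriers count from the reactant at its lowest located minimum, at B3LYP-D3(BJ)/def2-SVP, with geometries and harmonic frequencies of that level, as an ideal gas at 298.15 K and 1 atm; in this class one molecule passes through the saddle point. The Gibbs free energy of activation is the electronic barrier plus the changes in zero-point energy and thermal enthalpy, plus the entropy term, which is minus the temperature times the change in entropy. A correction of -5.1 kcal/mol leads from 43.9 kcal/mol in electronic energy to 38.8 kcal/mol in free energy. The entropy term alone comes to -1.9 kcal/mol: a single molecule keeps its translation and nearly all its rotation on the way to the saddle point. 197 reactions counted for the class: a median correction of -4.7 kcal/mol, four in five between -5.0 kcal/mol and -4.1 kcal/mol; here it lies under that range. Taking 4.7 kcal/mol off the electronic barrier of each of these reactions gave the one in free energy to within 0.6 kcal/mol in at least four cases in five: the margin to keep. For this reaction the median correction gives 39.2 kcal/mol, the computed barrier 38.8 kcal/mol: a gap of 0.4 kcal/mol, inside the margin; the margin is the longer of that range's two sides from the median, so a reaction beyond the end nearer the median can still lie inside it.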